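`C=[CH:2][C:1](C)(O)[NH:5][CH:6]=[O:8]`

Student: This formamide falls apart into three molecules in one step; what do I have to follow to see how that goes?

Begin with the bonds, named by their labels. C2-H6 forms. C6-H6 breaks, C1-C2 breaks, and N5-C6 breaks. The starting molecule is `C=[CH:2][C:1](C)(O)[NH:5][CH:6]=[O:8]`. C1 is the carbon that carries a methyl group, a hydroxyl group, the vinyl carbon C2 and the nitrogen N5. N5 in turn carries the formyl carbon C6, which holds H6 and the oxygen O8. The products are `[O+:8]#[C-:6]`, `[H]/[N:5]=[C:1](\C)O` and `C=[CH2:2]`. Reading these side by side, H6 leaves the formyl carbon and ends on the vinyl carbon C2, which then departs as ethene. C6 keeps only O8 and leaves as carbon monoxide, with C6-O8 rising from a double to a triple bond. C1 and N5 stay joined, and C1-N5 rises to a double bond in the remaining fragment.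

Trace the atoms that take part: C1, C2, H6, C6 and N5 close a ring of five at the transition state, and O8 stands outside it, attached to C6.

That leaves several open questions. Where along the path does the transition state lie? How high is it? Do the two bonds to H6 change together or one after the other? And where does N5-C6 stand at the top, and further on?

Two conventions come before any value. For the energies, the level is B3LYP-D3(BJ)/def2-SVP in the gas phase and the energies are given in electronic energy, unless something else is named; a barrier is counted from the minimum at the reactant end of the path. For the bonding, the bond orders are of Wiberg's kind, in the IAO basis.

Now walk from the reactant end up to the top of the path and look at the travelling hydrogen between C6 and C2, at the link of C1 to the vinyl group, and at the link of the nitrogen to the formyl carbon. 35% into the stretch of the path in which the bonds change, the electronic energy at B3LYP-D3(BJ)/def2-SVP in the gas phase stands at 78.8 kcal/mol above the minimum at the reactant end of the path; C2-H6 is 1.21 Å long (bond order 0.65), C6-H6 is 1.64 Å long (0.27), C1-C2 is 2.09 Å long (0.38), N5-C6 is 1.57 Å long (0.84). This is the saddle point itself, as the transition state lies at 35% of the stretch of the path in which the bonds change.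

The height of the climb comes out as a barrier in electronic energy above the minimum at the reactant end of the path at B3LYP-D3(BJ)/def2-SVP in the gas phase that comes to 78.8 kcal/mol. A single-point energy on the same geometry gives a barrier in electronic energy above the minimum at the reactant end of the path at ωB97M-V/def2-TZVP//B3LYP-D3(BJ)/def2-SVP in the gas phase that comes to 85.2 kcal/mol.

What about the hand-over of the hydrogen? In the calculation, along the path C6-H6 and C2-H6 change together. Set the nitrogen's bond to the formyl carbon beside the hydrogen transfer: at the transition state, N5-C6 is less advanced than C6-H6.

Past the top, keep your eye on the same four bonds, and in particular on what still ties carbon monoxide to the nitrogen. 74% into the stretch of the path in which the bonds change, the electronic energy at B3LYP-D3(BJ)/def2-SVP in the gas phase stands at 51.9 kcal/mol above the minimum at the reactant end of the path; C2-H6 is 1.08 Å long (bond order 0.88), C6-H6 is 1.93 Å long (0.07), C1-C2 is 2.53 Å long (0.04), N5-C6 is 1.99 Å long (0.33).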